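`CCC/[CH:8]=[S+:1]/[O-:4].CC(=O)[C:2]#[CH:5]`

Start with the drawing. C8 carries a propyl chain and one hydrogen and is double-bonded to S1, which has a positive formal charge and holds the negatively charged O4. On the other partner, C2 carries the acetyl group, while C5 is the terminal alkyne carbon with its hydrogen. The reaction as drawn: `CCC/[CH:8]=[S+:1]/[O-:4].CC(=O)[C:2]#[CH:5]>>CCC[C@@H:8]1[S:1][O:4][CH:5]=[C:2]1C(C)=O`.

As drawn, from left to right, this step is a 1,3-dipolar cycloaddition of a sulfine (a thiocarbonyl oxide) to an alkyne.

C8-C2 and O4-C5 are the new bonds, and the product has a five-membered ring of C8, S1, O4, C5 and C2. C8-S1 drops to a single bond. C2-C5 drops to a double bond.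

The forecaster reasoned that the acetyl group would lower the frontier orbitals of the alkyne. It reasoned that C5 would be the electrophilic site. The forecaster argued that pairing C8 with C2 and O4 with C5 would be the less favourable polarity match, which is probably mistaken, since in the usual picture O4 is the sulfine's nucleophilic end and so matches the electrophilic C5. On the forecaster's premise, the barrier should sit somewhat above that of a well-matched dipole and alkyne, but it should stay accessible. For the overall energy, the forecaster expected a strongly favourable trade of pi bonds for two new sigma bonds. It reasoned that the weak sulfur-oxygen single bond and the lost conjugation of the charge-separated sulfine would take some of that back. The ketone-conjugated enol ether in the ring should recover some energy, and the forecaster concluded that the step would be clearly exothermic but short of extreme.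

Now the barrier. For everything below, the level is ωB97M-V/def2-TZVP//B3LYP-D3(BJ)/def2-SVP in the gas phase and the energies are given in electronic energy, unless something else is named; a barrier is counted from the separated molecules. The saddle point of this step has a barrier in electronic energy above the separated molecules at ωB97M-V/def2-TZVP//B3LYP-D3(BJ)/def2-SVP in the gas phase that comes to 15.4 kcal/mol. The blind forecast of 20.0 kcal/mol for the barrier in electronic energy above the separated molecules at ωB97M-V/def2-TZVP//B3LYP-D3(BJ)/def2-SVP in the gas phase was 4.6 kcal/mol too high.

The same saddle point can be quoted in other kinds of energy. Next in line is a barrier in electronic energy with zero-point energy above the separated molecules at ωB97M-V/def2-TZVP//B3LYP-D3(BJ)/def2-SVP in the gas phase that comes to 16.6 kcal/mol. Enthalpy brings a barrier in enthalpy above the separated molecules at ωB97M-V/def2-TZVP//B3LYP-D3(BJ)/def2-SVP in the gas phase that comes to 16.1 kcal/mol.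

The free energy of activation is the Gibbs energy gap between the saddle point and the separated reactants at a given temperature and standard state, the quantity that enters a rate expression. The harmonic treatment gives a barrier in free energy (harmonic, 1 atm) above the separated molecules at ωB97M-V/def2-TZVP//B3LYP-D3(BJ)/def2-SVP in the gas phase that comes to 28.9 kcal/mol. Treating the low modes differently gives a barrier in free energy (low modes after Grimme, 1 atm) above the separated molecules at ωB97M-V/def2-TZVP//B3LYP-D3(BJ)/def2-SVP in the gas phase that comes to 29.9 kcal/mol. Changing the standard state gives a barrier in free energy (harmonic, 1 M) above the separated molecules at ωB97M-V/def2-TZVP//B3LYP-D3(BJ)/def2-SVP in the gas phase that comes to 27.1 kcal/mol. With both changes in place, the calculation has a barrier in free energy (low modes after Grimme, 1 M) above the separated molecules at ωB97M-V/def2-TZVP//B3LYP-D3(BJ)/def2-SVP in the gas phase that comes to 28.0 kcal/mol.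

Now the same geometries under other functionals and basis sets: the barrier in electronic energy above the separated molecules in the gas phase, always with the saddle point and the minima on both sides as optimised at B3LYP-D3(BJ)/def2-SVP, comes to 4.3 kcal/mol at B3LYP-D3(BJ)/def2-SVP, 7.9 kcal/mol at M06-2X/6-31G(d), 9.3 kcal/mol at ωB97X-D/def2-SVP, 17.7 kcal/mol at ωB97X-D/def2-TZVP and 15.4 kcal/mol at ωB97M-V/def2-TZVP. Starting from the geometry's own level, going from B3LYP-D3(BJ)/def2-SVP to M06-2X/6-31G(d)//B3LYP-D3(BJ)/def2-SVP, in electronic energy in the gas phase, raises the barrier, counted from the separated molecules, by 3.6 kcal/mol. Next, going from B3LYP-D3(BJ)/def2-SVP to ωB97X-D/def2-SVP//B3LYP-D3(BJ)/def2-SVP, in electronic energy in the gas phase, raises the barrier, counted from the separated molecules, by 5.1 kcal/mol. Finally, going from B3LYP-D3(BJ)/def2-SVP to ωB97X-D/def2-TZVP//B3LYP-D3(BJ)/def2-SVP, in electronic energy in the gas phase, raises the barrier, counted from the separated molecules, by 13.4 kcal/mol.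

On to where the step leads. The path ends with a reaction energy of -52.4 kcal/mol in electronic energy between the minima at the two ends of the path at ωB97M-V/def2-TZVP//B3LYP-D3(BJ)/def2-SVP in the gas phase. The geometry's own level has a reaction energy of -62.9 kcal/mol in electronic energy between the minima at the two ends of the path at B3LYP-D3(BJ)/def2-SVP in the gas phase. The calculation also has a reaction energy of -59.8 kcal/mol in electronic energy between the separate, relaxed molecules of the two sides at ωB97M-V/def2-TZVP//B3LYP-D3(BJ)/def2-SVP in the gas phase. The blind forecast of -32.0 kcal/mol for the reaction energy in electronic energy between the separate, relaxed molecules of the two sides at ωB97M-V/def2-TZVP//B3LYP-D3(BJ)/def2-SVP in the gas phase was 27.8 kcal/mol too high.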